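The reaction is drawn as `O1[C@@]2(O[C@@H]([C@H](c3cccc4[C@@H](CC[n+]34)C)[OH:1])C[C@@H](C2)C)CC(C[C@@H]1C([O-])=O)=C.[C:2](C)(=O)[n+:6]1ccn(C)c1.[O-:3]C(C(C)C)=O>>C(=O)([O-])[C@@H]1O[C@@]2(CC(=C)C1)C[C@@H](C)C[C@@H](O2)[C@@H]([O:1][C:2](=O)C)c1[n+]2c(ccc1)[C@H](C)CC2.[OH:3]C(C(C)C)=O.c1[n:6]ccn1C`. The substrate carries a hydroxyl group, O1-H1, on a carbon bonded to a pyridinium ring, and it also bears a carboxylate group. In the acetyl methylimidazolium, the acetyl carbon C2 is bonded to N6, the ring nitrogen drawn with the positive charge. The isobutyrate is drawn with the negative charge on O3. In the products, O1 carries the acetyl group, O3 carries the former H1 and N6 is a neutral ring nitrogen. O1-C2 and H1-O3 form; C2-N6 and O1-H1 break. The step is an acyl transfer from an acyl imidazolium ion to an alcohol, with a carboxylate taking the proton.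

The forecaster was given the structures, the changing bonds, the method and what was asked, and no number. The forecaster reasoned that the cationic ring should make the acetyl group a very strong acylating agent, and it reasoned that N6 should be an excellent leaving group once the positive charge can be shed. The forecaster expected a tightly bound ion pair in the gas phase, and it thought that part of this stabilisation would be given up as the charges begin to neutralise. The forecaster reasoned that the collapse of charge separation should keep the barrier down. The forecaster thought that the groups flanking the carbinol carbon would add some cost at C2. The forecaster pictured the transition state as the addition event, with a tetrahedral-like C2. It expected the forming O1-C2 bond to be long but well developed. The forecaster expected a bare carboxylate in the gas phase to be a powerful base, and it reasoned that the pyridinium ring should make H1 more acidic. The forecaster pictured the proton in flight, and it reasoned that the strong base should stretch O1-H1 as O1 commits to C2. The forecaster concluded with one figure for the barrier and one length for each of these two bonds.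

A neural network potential named OrbMol v2 provided both energies and geometries. The potential stands in for ωB97M-V with def2-TZVPD. Each electronic energy carries a correction from a small network trained on like steps at the potential's target DFT level. Throughout, the measure is gas-phase electronic energy, from the minimum at the start of the path; in that minimum the molecules lie together as one complex. Wiberg bond orders were taken from GFN2-xTB.

For the step as a whole, the calculation returns a -7.8 kcal/mol reaction energy, from start to end of the path, where the products lie together as one complex. How high is the step? The computed profile has a 14.2 kcal/mol barrier, and the blind forecast of 11.0 kcal/mol for the barrier proved 3.2 kcal/mol too low. Only one starting conformer and arrangement of the partners was followed.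

What of the bond to the acetyl carbon? The product has O1-C2 measuring 1.36 Å at the path's product end. The optimised transition state has O1-C2 at 1.98 Å in the transition state, and the forecast of 1.80 Å for O1-C2 lay 0.18 Å too short. That structure also shows O1-C2 with a bond order of 0.33.

The bond to the ring nitrogen comes next. The reactant has C2-N6 measuring 1.45 Å at the path's reactant end. The transition state has C2-N6 at 1.50 Å at the transition state, along with C2-N6 with a bond order of 0.85.

Then comes the proton, beginning with its bond to the isobutyrate oxygen. The product has H1-O3 at 0.98 Å at the product end of the path. The transition state shows H1-O3 at 1.04 Å at the saddle, along with H1-O3 with a bond order of 0.69.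

On the hydroxyl side, the reactant has O1-H1 of length 1.01 Å at the start of the path. The transition state has O1-H1 with a bond order of 0.15. The same structure shows O1-H1 at 1.48 Å at the saddle, and the forecast of 1.20 Å for O1-H1 ended up 0.28 Å too short. Zero-point energy is left out of the electronic energies, and a hydrogen moves in this step. At the end of this path the imidazole has left the carbon; a shallow tetrahedral adduct on the way is not ruled out at the reference level.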